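What happens to the bonds in `[H]/N=[CH:9]/C.C[C:1](N)=[O:4]>>[H]/N=[C:9](/C)[C:1](C)(N)[OH:4]`, and what barrier do I allow for on a step like it?

Two bonds have to be made, C1-C9 and O4-H9, and one has to be broken, C9-H9; C1-O4 drops to a single bond. The steps of its class are taken from two public data sets and computed anew: those in which the same pattern of bonds between the same elements forms, breaks and changes in order.

Let us take the two molecules in turn, starting with ethanimine. Its carbon C9 carries a methyl group and the hydrogen H9, and a double bond joins C9 to a nitrogen that bears a hydrogen of its own. That double bond is drawn on both sides of the arrow, and the nitrogen stands outside the list of changing bonds. The partner is acetamide. Its carbon C1 carries a methyl group and an amino group, and a double bond joins it to the oxygen O4.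

Now follow the atoms that do change. The two carbons C1 and C9 start in separate molecules and become neighbours. H9 starts on C9 and ends on O4, an atom of the other molecule. So the hydrogen crosses from one partner to the other in the same step that links their carbons. At the saddle point the reacting atoms C1, C9, H9 and O4 form a ring of four atoms.

The new C1-C9 bond makes one molecule of the two. C9 now bears C1 where H9 stood, and C1 now bears a hydroxyl group, made of O4 and the former H9, beside its methyl and amino groups.

Gas phase, electronic energies, barriers from the separated molecules; the geometries come from B3LYP-D3(BJ)/def2-SVP. Between M06-2X/def2-TZVP and ωB97M-V/def2-TZVP this step's barrier moves by 0.0 kcal/mol: from 73.2 kcal/mol to 73.2 kcal/mol. Over 89 steps of the class, computed alike, that change has a median of +0.6 kcal/mol; its middle eight tenths run from -0.9 kcal/mol to +1.2 kcal/mol: this step lies inside that span. What to allow for on a next step of this class computed alike: 1.5 kcal/mol around the barrier at M06-2X/def2-TZVP with the class's median added, as in eight of ten or more of these steps. This step's own sum, 73.8 kcal/mol, misses its barrier at ωB97M-V/def2-TZVP by 0.6 kcal/mol: within the allowance; with nothing added the two barriers lie 0.0 kcal/mol apart; this step is one of the 89 steps counted.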